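What does it take for these two ketenes to close a ring, and how close can a forecast from the bare structures come?

On seeing the structures, the forecaster thought that one ketene would add its carbon-carbon double bond across the carbon-oxygen double bond of the other. As drawn, from left to right, this step is a [2+2] cycloaddition of two ketenes to a 4-alkylidene beta-lactone (the diketene type). Partner A is `COC=[C:5]=[O:4]`, which bears O4 and C5, and partner B is `C[C:9](Cl)=[C:1]=O`, which bears C1 and C9.

Let us read the drawings before going on. In partner A a methoxy group stands on the terminal carbon, C5 is the central ketene carbon, and O4 is the oxygen doubly bonded to it. In partner B the terminal carbon C9 bears a methyl group and a chlorine, and C1 is the central ketene carbon with its own oxygen. Two bonds form, C9-C5 and C1-O4. C9-C1 drops to a single bond, and C5-O4 drops to a single bond. The product as drawn holds a four-membered ring, with a double bond leading out of it to the carbon that bears the methoxy group.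

The forecaster reasoned that the central carbon of a ketene would act as the electrophilic site and the terminal carbon as the nucleophilic one. So C9 should move toward C5 first, and the closure through O4 should trail as a more ionic event. The forecaster argued that the methoxy group would make partner A electron-rich and that the halogen would polarise partner B. Such a pairing should lower the cost of a zwitterion-like transition state. Closing a four-membered ring and breaking up a cumulated system should still cost energy. The forecaster inferred a barrier from that balance. At the transition state the forecaster expected C9-C5 to stand advanced and C1-O4 to stay long. The forecaster pictured one bond well on its way and the other only beginning, and it concluded that the transition state would be central along the path.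

Now to the calculation, beginning with what the climb costs. Barriers are counted from the separated molecules; unless something else is named they are given in electronic energy, in the gas phase, at B3LYP-D3(BJ)/def2-TZVP//B3LYP-D3(BJ)/def2-SVP. The climb can be split into what each partner pays to distort and what the two distorted partners give back. The 16.7 kcal/mol of electronic energy to distort partner A, the 12.0 kcal/mol of electronic energy to distort partner B and the electronic interaction energy of -17.6 kcal/mol between them add up to the barrier of 11.1 kcal/mol in electronic energy above the separated molecules at B3LYP-D3(BJ)/def2-SVP in the gas phase. The two ketenes face a 14.4 kcal/mol barrier in electronic energy above the separated molecules at B3LYP-D3(BJ)/def2-TZVP//B3LYP-D3(BJ)/def2-SVP in the gas phase. The blind forecast of 20.0 kcal/mol for the barrier in electronic energy above the separated molecules at B3LYP-D3(BJ)/def2-TZVP//B3LYP-D3(BJ)/def2-SVP in the gas phase lies 5.6 kcal/mol over the calculated value. Once over the top, the step ends with a -36.8 kcal/mol reaction energy in electronic energy between the separate, relaxed molecules of the two sides at B3LYP-D3(BJ)/def2-TZVP//B3LYP-D3(BJ)/def2-SVP in the gas phase.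

Now the geometry at the top of the climb. The optimised structure has C9-C5 at 1.90 Å at the transition state. The forecast of 2.20 Å for C9-C5 is 0.30 Å longer than the calculated value. On the oxygen side the structure shows C1-O4 at 2.39 Å. The forecast of 2.40 Å for C1-O4 is 0.01 Å longer than the calculated value and counts as a hit. For scale, the closed ring has C9-C5 at 1.50 Å at the product end of the path and C1-O4 at 1.39 Å.

Next come the electrons of that same structure. Charges are IAO charges and bond orders are Wiberg bond orders in the IAO basis, at B3LYP-D3(BJ)/def2-SVP. Partner A has taken up 0.35 e of charge at the transition state, and partner B has given up 0.35 e of charge at the transition state. The two new bonds show C9-C5 with a bond order of 0.46 at the transition state and C1-O4 with a bond order of 0.11. The two bonds drawn double in the ketenes show C9-C1 with a bond order of 1.28 and C5-O4 with a bond order of 1.57. The path runs in one stage, and along the path C9-C5 changes before C1-O4. Between the two new bonds the calculation has a synchronicity of 0.38 at the transition state. Counted as progress, C9-C5 stands at 46% of its change in bond order at the transition state, and C1-O4 stands at 11% of its change in bond order. The two forming bonds have made 28% of their change in bond order on average. As for the look of the transition state, the blind forecast that the transition state would be central does not hold: the transition state is early. On the same geometries the more reliable ωB97M-V/def2-TZVP gives this step a reaction energy of -43.6 kcal/mol.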